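Start with what sits around the reacting atoms. In the nitrile oxide `Fc1ccc([C:1]#[N+:6][O-:8])cc1`, C1 carries the para-fluorophenyl ring and is tied to N6, which bears the terminal O8. In the alkene `C[C:5](F)=[CH2:3]`, C5 holds both a methyl group and a fluorine, while C3 is a plain methylene end. The product `C[C@:5]1(F)[C:1](c2ccc(F)cc2)=[N:6][O:8][CH2:3]1` is a five-membered ring. C1-C5 forms and O8-C3 forms, C1-N6 drops from a triple to a double bond, and C5-C3 drops to a single bond. C5 ends up with four non-hydrogen neighbours, next to the carbon that bears the aryl group.

From the structures, the forecaster reasoned that both new bonds would close in one transition state. It reasoned that joining C1 to the carbon already carrying methyl and fluorine should cost extra energy, and that placing O8 away from the fluorinated carbon should give up some electronic matching. The forecaster thought that the aryl group would steady the dipole and add a bit to the climb. For the overall energy, the forecaster argued that trading two pi bonds for two sigma bonds should release a lot of energy. It expected some of that to be given back through weakened aryl conjugation and through the position of the fluorine in the ring.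

A word on conventions comes before any energy: unless something else is named, an energy here is an electronic energy at ωB97M-V/def2-TZVP on geometries from B3LYP-D3(BJ)/def2-SVP in the gas phase, and a barrier is counted from the separated molecules. For this saddle point the calculation finds a barrier in electronic energy above the separated molecules at ωB97M-V/def2-TZVP//B3LYP-D3(BJ)/def2-SVP in the gas phase that comes to 18.8 kcal/mol. On the height of the climb, the blind forecast of 15.0 kcal/mol for the barrier in electronic energy above the separated molecules at ωB97M-V/def2-TZVP//B3LYP-D3(BJ)/def2-SVP in the gas phase came out 3.8 kcal/mol too low. Across the whole step the computed result is a reaction energy of -46.3 kcal/mol in electronic energy between the separate, relaxed molecules of the two sides at ωB97M-V/def2-TZVP//B3LYP-D3(BJ)/def2-SVP in the gas phase. The blind forecast of -43.0 kcal/mol for the reaction energy in electronic energy between the separate, relaxed molecules of the two sides at ωB97M-V/def2-TZVP//B3LYP-D3(BJ)/def2-SVP in the gas phase came out 3.3 kcal/mol too high.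

The same saddle point can also be counted from another starting point. The two partners form a complex on the way in, and from there one gets a barrier in electronic energy above the complex of the two partners at ωB97M-V/def2-TZVP//B3LYP-D3(BJ)/def2-SVP in the gas phase that comes to 24.4 kcal/mol. At the geometry's own level, counted from the complex of the two partners the barrier in electronic energy at B3LYP-D3(BJ)/def2-SVP in the gas phase is 8.0 kcal/mol higher than counted from the separated molecules. One caution: in a basis of this size each partner borrows the other's basis functions once the two are close, which lowers the complex and the transition state by a few kcal/mol against the separated molecules (basis-set superposition).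

Next comes the choice of method on fixed geometries: with the saddle point and the minima on both sides kept as optimised at B3LYP-D3(BJ)/def2-SVP, the barrier in electronic energy above the separated molecules in the gas phase comes to 13.5 kcal/mol at B3LYP-D3(BJ)/def2-SVP, 22.2 kcal/mol at M06-2X/def2-TZVP, 19.0 kcal/mol at ωB97X-D/6-311+G(d,p), 21.3 kcal/mol at ωB97X-D/def2-TZVP and 18.8 kcal/mol at ωB97M-V/def2-TZVP. Set against the geometry's own level, going from B3LYP-D3(BJ)/def2-SVP to M06-2X/def2-TZVP//B3LYP-D3(BJ)/def2-SVP, in electronic energy in the gas phase, raises the barrier, counted from the separated molecules, by 8.8 kcal/mol. With the second functional, going from B3LYP-D3(BJ)/def2-SVP to ωB97X-D/def2-TZVP//B3LYP-D3(BJ)/def2-SVP, in electronic energy in the gas phase, raises the barrier, counted from the separated molecules, by 7.8 kcal/mol. For the same functional in the other basis, going from B3LYP-D3(BJ)/def2-SVP to ωB97X-D/6-311+G(d,p)//B3LYP-D3(BJ)/def2-SVP, in electronic energy in the gas phase, raises the barrier, counted from the separated molecules, by 5.5 kcal/mol.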